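Two bonds to track in `CC[C:1](=[CH2:4])[CH2:3][S@+:8](C)[CH2-:5]>>CC[C:1]([CH2:4][CH2:5][S:8]C)=[CH2:3]`: C4-C5 forms and C3-S8 breaks. As drawn, from left to right, this step is a [2,3]-sigmatropic rearrangement of an allylic sulfonium or ammonium ylide.

Reading the drawing: S8 carries the formal positive charge and holds a methyl group, C3 and C5. C5 is a methylene end with the formal negative charge. C4 is the methylene end of the double bond, and C1 carries the ethyl group. Across the step, C4-C1 drops to a single bond and C1-C3 rises to a double bond. On the product side, S8 is a neutral sulfur holding its methyl group and C5, and the chain runs from S8 through C5 and C4 to C1.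

At the saddle point the reacting atoms C3, C1, C4, C5 and S8 form a ring of five atoms. That saddle point and the minima on both sides were optimised at B3LYP-D3(BJ)/def2-SVP. Both M06-2X/6-311+G(d,p) and M06-2X/6-31G(d) are single points on those same structures. How high is the barrier at each level, and how far does the number differ from one level to the next?

The level is B3LYP-D3(BJ)/def2-SVP in the gas phase and the energies are given in electronic energy, unless something else is named; a barrier is counted from the reactant at its lowest located minimum.

For the computed barrier, taking the levels one basis set after another, set against B3LYP-D3(BJ)/def2-SVP, M06-2X/6-311+G(d,p)//B3LYP-D3(BJ)/def2-SVP raises the barrier, counted from the reactant at its lowest located minimum, by 3.3 kcal/mol, both in electronic energy in the gas phase. For the other basis set, set against B3LYP-D3(BJ)/def2-SVP, M06-2X/6-31G(d)//B3LYP-D3(BJ)/def2-SVP raises the barrier, counted from the reactant at its lowest located minimum, by 3.7 kcal/mol, both in electronic energy in the gas phase.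

That leaves the barriers themselves, in the same order of levels. In the calculation, with the saddle point and the minima on both sides kept as optimised at B3LYP-D3(BJ)/def2-SVP, the barrier in electronic energy above the reactant at its lowest located minimum in the gas phase comes to 2.2 kcal/mol at B3LYP-D3(BJ)/def2-SVP, 5.5 kcal/mol at M06-2X/6-311+G(d,p) and 5.9 kcal/mol at M06-2X/6-31G(d).

Last, the reaction energies, for later reference. The calculation puts the step at a reaction energy of -55.1 kcal/mol in electronic energy between the separate, relaxed molecules of the two sides at B3LYP-D3(BJ)/def2-SVP in the gas phase. With the next level, the step comes to a reaction energy of -57.6 kcal/mol in electronic energy between the separate, relaxed molecules of the two sides at M06-2X/6-311+G(d,p)//B3LYP-D3(BJ)/def2-SVP in the gas phase. The remaining level has a reaction energy of -61.2 kcal/mol in electronic energy between the separate, relaxed molecules of the two sides at M06-2X/6-31G(d)//B3LYP-D3(BJ)/def2-SVP in the gas phase.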